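Seeing `C/[CH:2]=[N:4]/[C:3](C)(C)[CH3:9]>>C/[CH:2]=[N+:4](\[CH3:9])[C-:3](C)C`, the forecaster thought that the methyl carbon C9 would shift from C3 to the imine nitrogen N4. In the drawn reactant, C3 is the quaternary carbon of a tert-butyl group and carries C9 as one of its three methyl groups. N4 is joined to C3 by a single bond and to C2 by a double bond. In the drawn product, C9 is bonded to N4, N4 bears a formal positive charge, and C3 bears a formal negative charge and keeps two methyl groups. The bond C9-N4 forms and C3-C9 breaks, in a single rearrangement of one molecule.

The forecaster reasoned that the nitrogen lone pair would pull the methyl across as an internal nucleophile. It reasoned that C3 would be left as a carbanion with no conjugating group, which it judged a very poor place for negative charge, but that premise is mistaken: C3 is conjugated with the C2-N4 double bond in the product, an azomethine ylide. The forecaster thought the two methyl groups on C3 would push electron density toward that carbon. It thought the only stabilization would come from the adjacent positive nitrogen and the carbon-nitrogen double bond. The forecaster argued that a strong carbon-carbon single bond would break here with no driving force to help. The forecaster concluded that the step should be strongly endothermic, and it expected the transition state to lie above the product. The forecaster expected a late transition state because the product would lie so far uphill. The forecaster pictured C9 bridging C3 and N4 in a three-membered arrangement. It expected C3-C9 to be stretched well past a normal single bond, and it expected C9-N4 to be closer to a normal carbon-nitrogen single bond than to a nonbonded contact.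

Turning to the calculation, the geometry comes first. Between the two minima, the path runs in one stage. For the bond that breaks, the optimised structures have C3-C9 measuring 1.54 Å at the reactant end of the path and then C3-C9 measuring 2.10 Å at the transition state. Here the forecast of 2.20 Å for C3-C9 was 0.10 Å too long, which counts as a hit. On the nitrogen side, the optimised structures have C9-N4 measuring 1.47 Å at the product end of the path and C9-N4 measuring 1.79 Å at the transition state. The forecast of 1.95 Å for C9-N4 was 0.16 Å too long.

Lengths describe the saddle point only in part, and the electron distribution comes in at this stage. For that description, the bond orders are of Wiberg's kind, in the IAO basis and the charges are IAO charges, at B3LYP-D3(BJ)/def2-SVP. The saddle point carries C9-N4 with a bond order of 0.55 at the transition state and C3-C9 with a bond order of 0.38. The two bonds drawn alike at both ends of the path stand there as C3-N4 with a bond order of 1.19 and C2-N4 with a bond order of 1.50. Measured along the way between the two ends, C9-N4 has covered 56% of the way to its product bond order, and C3-C9 has covered 62% of the way to its product bond order. On average the two forming and breaking bonds stand at 59% of their change in bond order. As to the position of the saddle point, the blind forecast that the transition state would be late does not hold: this is a central transition state.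

The charges on the three atoms of the ring can be read in the same way, each beside its value in the reactant. The calculation places -0.28 e on N4 at the reactant end of the path and -0.15 e on N4 at the transition state. The migrating carbon has -0.38 e on C9 at the reactant end of the path and -0.27 e on C9 at the transition state. The quaternary carbon has 0.16 e on C3 at the reactant end of the path and 0.11 e on C3 at the transition state.

The energy of the step is the remaining question. For the values that come now, the level is ωB97M-V/def2-TZVP//B3LYP-D3(BJ)/def2-SVP in the gas phase and the energies are given in electronic energy, unless something else is named; a barrier is counted from the minimum at the reactant end of the path. The two minima are separated by a reaction energy in electronic energy between the minima at the two ends of the path at ωB97M-V/def2-TZVP//B3LYP-D3(BJ)/def2-SVP in the gas phase that comes to 47.9 kcal/mol. For the saddle point itself, on the geometries optimised at B3LYP-D3(BJ)/def2-SVP, the saddle point's and those of the minima on both sides, the barrier in electronic energy above the minimum at the reactant end of the path in the gas phase comes to 86.8 kcal/mol at B3LYP-D3(BJ)/def2-SVP, 90.6 kcal/mol at M06-2X/def2-TZVP and 92.7 kcal/mol at ωB97M-V/def2-TZVP. The blind forecast of 68.0 kcal/mol for the barrier in electronic energy above the minimum at the reactant end of the path at ωB97M-V/def2-TZVP//B3LYP-D3(BJ)/def2-SVP in the gas phase was 24.7 kcal/mol too low.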